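Start with what the drawing puts on the reacting atoms: `CC[C:8]1=[CH:3][CH:6]=[CH:4][C@:1]1(C)[C:5](=O)OC>>CC[C:8]1=[C:1](C)[C@@H:4]([C:5](=O)OC)[CH:6]=[CH:3]1`. What does C1 carry in the reactant? It is the one saturated carbon of the ring, and it bears a methyl group and a methyl ester group, attached through the carbonyl carbon C5. Its two ring neighbours are C8 and C4. C8 bears an ethyl group and is doubly bonded to C3. C4 bears one hydrogen and is doubly bonded to C6. C3 and C6 bear one hydrogen each, and they link C8 to C4 along the rest of the ring. You can count five ring atoms in all: C1, C3, C4, C6 and C8.

The step drawn here, read from left to right, is a [1,5]-sigmatropic shift of an acyl group around a cyclopentadiene ring.

What changes, atom by atom? Take the ester carbon C5 as your starting point. The C5-C1 bond breaks and the C5-C4 bond forms. The ester group travels whole, with its carbonyl oxygen and its methoxy group still on C5, and it ends up on the ring neighbour of the carbon it left. What happens to the ring bonds? C1-C8 rises to a double bond, and C6-C3 rises to a double bond. C4-C6 drops to a single bond, and C3-C8 drops to a single bond.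

Now read the product the same way. C1 keeps its methyl group and is doubly bonded to C8, which still bears the ethyl group. You therefore find the methyl and ethyl groups on the two ends of one double bond. C4 is now the saturated carbon of the ring, and it bears the ester group and its one hydrogen. C6 and C3 form the other double bond, with one hydrogen on each. Nothing enters and nothing leaves, so reactant and product are isomers, each with the same five ring atoms. Where on the path from one to the other does the saddle point of this step lie, and where does that stand among the other steps of its kind?

At B3LYP-D3(BJ)/def2-SVP in the gas phase: electronic energies, counted from the minimum at the reactant end of the path; a bond's progress is the share made of its change in Wiberg bond order between the path's two ends. The step has a barrier of 27.5 kcal/mol and a reaction energy of -3.0 kcal/mol. The saddle point in numbers: C5-C4 1.84 Å (bond order 0.46) and C5-C1 1.86 Å (bond order 0.45). There the two forming and breaking bonds have come 50% of their way on the mean; in its class, 97 steps computed alike, the median is 50% and eight of ten lie between 48% and 52%: this step lies inside that span. Up to a reaction energy of -1.7 kcal/mol, their median, these steps make up the half with the lower reaction energies, with saddle points at a median of 49%; the other half at 50%: within a point of each other: in this class the two halves do not part; this step is of the half with the lower reaction energies. Three classes, computed alike and ordered by their median reaction energies, each with that median and, behind it, the median of how far the bonds have come at its saddle points: a gas-phase shift of a hydrogen from oxygen to silicon within the Lewis adduct of a silylene with a single water or alcohol molecule, the second half of the insertion into the O-H bond, 39 steps: -55.9 kcal/mol, 60%; a Claisen-type [3,3]-sigmatropic rearrangement of an allyl vinyl or allyl aryl ether, sulfide or amine, 2,118 steps: -16.3 kcal/mol, 44%; this step's class, 97 steps: -1.7 kcal/mol, 50%. In this step's class the bonds have come within 2 points of the class's median in eight of ten or more of the steps: so much to allow for on a next step of the class.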